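Bonds to make between atoms not yet joined in `C[Si](C)(C)[C:9]1=[C:3](Cl)[CH2:4][S:8](=O)(=O)[CH2:1]1>>C[Si](C)(C)[C:9]([C:3](Cl)=[CH2:4])=[CH2:1].O=[S:8]=O`: none; bonds to break: C4-S8 and C1-S8. The step drawn here, read from left to right, is a cheletropic loss of sulfur dioxide from a 3-sulfolene to a diene. The reactant `C[Si](C)(C)[C:9]1=[C:3](Cl)[CH2:4][S:8](=O)(=O)[CH2:1]1` is a five-membered ring, and its atoms in order are C1, S8, C4, C3 and C9. S8 stands between the two methylene carbons C1 and C4 and carries two oxygens, each drawn with a double bond to sulfur. C3 and C9 are the two alkene carbons of the ring; C3 bears a chlorine atom and C9 a trimethylsilyl group. Along the carbon chain, C4-C3 rises to a double bond, C9-C1 rises to a double bond, and C3-C9 drops to a single bond. S8 leaves with both its oxygens as `O=S=O`. The four ring carbons end up as the open chain `[CH2:4]=[C:3](Cl)[C:9](=[CH2:1])[Si](C)(C)C`, with C4 and C1 as its two terminal methylene carbons and C3 and C9 as its inner pair. Every structure stays as optimised in the gas phase; a solvent model changes the energy alone; the level is B3LYP-D3(BJ)/def2-SVP throughout, and the kind of energy is electronic; every barrier is taken from the reactant at its lowest located minimum. This step's barrier is 20.1 kcal/mol in the gas phase and 21.2 kcal/mol in a conductor-like polarizable continuum model of toluene; that makes a shift of +1.1 kcal/mol. Taking the 494 counted steps of the class together, this change of medium moves the barrier by +0.7 kcal/mol in the median; +0.1 kcal/mol to +1.2 kcal/mol covers eight of ten steps; this step is one of the counted; it lies within that span. Where a further step of this class comes in, the estimate of the barrier in the conductor-like model of toluene is the value in the gas phase plus 0.7 kcal/mol, in most cases within 0.6 kcal/mol, the span's greatest distance from the median; the margin tells how well the one medium's barrier can stand in for the other's, nothing on the continuum model's accuracy; the margin of this class is larger than half of its median shift (0.6 kcal/mol against 0.7 kcal/mol): in eight of ten counted steps the barrier shifts the same way, by +0.1 kcal/mol at one end and +1.2 kcal/mol at the other. For the step at hand, 20.1 kcal/mol plus 0.7 kcal/mol gives 20.8 kcal/mol; in the conductor-like model of toluene the calculation finds 21.2 kcal/mol, a distance of 0.4 kcal/mol, inside the margin; had nothing been added, 1.1 kcal/mol would lie between the two.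

How often such an estimate holds was counted on some computed cases of the class; for further cases it may hold less often.

B3LYP-D3(BJ)/def2-SVP puts this step's gas-phase barrier too low: on the same geometries ωB97M-V/def2-TZVP gives 34.9 kcal/mol.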